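In the drawn reaction, `O1[CH2:9]CN=C1NCc1cc(ccc1)C(F)(F)F.c12c(C([N:1](C1=O)[O:3])=O)cccc2>>c1c(C(F)(F)F)cccc1CNC1O[CH:9]CN=1.[OH:3][N:1]1C(=O)c2c(C1=O)cccc2`, H9 sits on C9, a ring carbon of the substrate bonded to the ring oxygen and to a ring methylene. The ring is five-membered. The ring oxygen is also bonded to the ring carbon that carries the double bond to the ring nitrogen. The phthalimide oxyl carries O3 on N1, and N1 stands between two carbonyl groups.

Which bonds have to change? C9-H9 breaks and H9-O3 forms. The drawing shows a hydrogen atom transfer to the phthalimide N-oxyl radical.

What might one foresee from the structures alone? The forecaster was given the structures, the changing bonds, the method and the questions, and no number. The forecaster reasoned that the stabilised oxyl radical and the two carbonyl groups would leave the new oxygen-hydrogen bond only moderately strong. It reasoned that the ring oxygen would weaken the carbon-hydrogen bond at C9, but it expected that oxygen to donate less than a bridging oxygen would. The forecaster expected a mildly endothermic step. The forecaster thought some charge transfer toward the electrophilic oxyl radical should help. It expected the loss of stretching zero-point energy to lower the barrier. The forecaster expected a somewhat late transition state, with H9 past the midpoint. It expected H9-O3 to be shorter than C9-H9 at the saddle, partly because bonds to oxygen should be intrinsically shorter.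

What do the reacting bonds look like in the calculation? The reactant has C9-H9 of length 1.09 Å at the start of the path. The optimised transition state has 1.21 Å for H9-O3 and 1.33 Å for C9-H9. The product has H9-O3 measuring 0.98 Å at the end of the path. On the bond to oxygen: the blind forecast of 1.19 Å for H9-O3 at the saddle point lay 0.02 Å too short. The guess of 1.33 Å for C9-H9 turned out right to the printed digit.

What happens next to O3? For N1-O3 the computation yields N1-O3 at 1.25 Å at the start of the path, then an N1-O3 distance of 1.33 Å at the saddle point and an N1-O3 distance of 1.36 Å at the product end.

How high is the barrier, and where does the step finish? The measure is gas-phase free energy (298 K and 1 atm, low modes after Grimme), from the partners' complex. The neural network potential OrbMol v2 provided the energies and coordinates. The potential approximates ωB97M-V/def2-TZVPD. A small network taught on like steps at the potential's target DFT level adjusted the electronic energies and left the geometries unchanged. Computed for this step is a barrier that comes to 20.1 kcal/mol. The calculation also records a reaction energy that comes to 13.6 kcal/mol between the minima at either end, the products staying together as one complex. The blind forecast of 14.0 kcal/mol for the barrier turned out 6.1 kcal/mol too low. The barrier counts from a single arrangement and conformer of the partners, and a lower one may exist. The correction enters the electronic energy only, and the thermal terms are the potential's own.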